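The forecaster could see the drawn structures, the bonds that change, the level and the medium, and it could see no number from any calculation. The step in front of it was this: `[H]/N=[C:4](\[NH:8][C:7]#N)[NH:1]N>>N#[C:7][NH:1]N.N=[C:4]=[NH:8]`.

What do the structures show? In the reactant `[H]/N=[C:4](/[NH:1]N)[NH:8][C:7]#N`, C4 carries three nitrogens. N1 bears an amino group, N8 bears the cyano group through C7, and the third nitrogen is an imino group. The bond N1-C7 forms. The bonds N8-C7 and N1-C4 break. N8-C4 rises to a double bond. The cyano group thus leaves N8 and ends on N1, and two molecules come out, `N#[C:7][NH:1]N` and `N=[C:4]=[NH:8]`. The reacting atoms N1, C4, N8 and C7 form a ring of four atoms at the transition state.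

How high should such a step be? The forecaster reasoned that a shift of the cyano group through a ring of four atoms would be electronically awkward. It argued that the nitrile carbon should be only a moderate electrophile. It thought that conjugation around C4 would make N1 somewhat less nucleophilic than a free hydrazine. The forecaster expected poor orbital overlap on the forming side and on the breaking side. It reasoned that the extra nitrogen on N1 would help a little. It expected the split into two molecules to be somewhat uphill. From these points the forecaster concluded with one definite value for the barrier.

And how should the transition state look? The forecaster pictured N1-C4 and N1-C7 as roughly symmetric partial bonds. It expected N1-C4 to stretch clearly past a normal single bond. It expected N1-C7 to stay longer than a finished carbon-nitrogen single bond. From this symmetry it concluded that the transition state would be central.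

Now the height of the step in the calculation. Here the convention matters: what follows is electronic energy at ωB97M-V/def2-TZVP on geometries from B3LYP-D3(BJ)/def2-SVP in the gas phase wherever nothing else is named, with each barrier counted from the minimum at the reactant end of the path. On the geometries optimised at B3LYP-D3(BJ)/def2-SVP, the saddle point's and those of the minima on both sides, the barrier in electronic energy above the minimum at the reactant end of the path in the gas phase comes to 58.5 kcal/mol at B3LYP-D3(BJ)/def2-SVP, 59.1 kcal/mol at M06-2X/def2-TZVP and 57.6 kcal/mol at ωB97M-V/def2-TZVP. The blind forecast of 38.0 kcal/mol for the barrier in electronic energy above the minimum at the reactant end of the path at ωB97M-V/def2-TZVP//B3LYP-D3(BJ)/def2-SVP in the gas phase came out 19.6 kcal/mol too low.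

What separates the two ends of the step? For the step as a whole, the calculation gives a reaction energy in electronic energy between the minima at the two ends of the path at ωB97M-V/def2-TZVP//B3LYP-D3(BJ)/def2-SVP in the gas phase that comes to 12.6 kcal/mol.

Next, the geometry of the pass itself. The structure at its top has a single imaginary frequency of 321i cm-1. The path opens with N1-C4 measuring 1.38 Å at the reactant end of the path, and the saddle point has N1-C4 measuring 1.55 Å at the transition state. The forecast of 1.95 Å for N1-C4 came out 0.40 Å too long.

The new bond comes next. The product holds N1-C7 measuring 1.33 Å at the product end of the path, and the saddle point holds N1-C7 measuring 1.47 Å at the transition state. The forecast of 1.85 Å for N1-C7 came out 0.38 Å too long.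

What of the bond that the cyano carbon gives up? The optimised structures show N8-C7 measuring 1.34 Å at the reactant end of the path and N8-C7 measuring 1.89 Å at the transition state. Of the stretching of the three forming and breaking bonds in the imaginary mode, N8-C7 makes up 91%.

Which atoms change their charge on the way up? The bond orders are of Wiberg's kind, in the IAO basis and the charges are IAO charges, at B3LYP-D3(BJ)/def2-SVP. On one side of the ring stand N1 with a charge of -0.25 e at the reactant end of the path and N1 with a charge of -0.02 e at the transition state. On the other side stand N8 with a charge of -0.33 e at the reactant end of the path and N8 with a charge of -0.50 e at the transition state.

The last question is how far each bond has come. The saddle point holds a bond order of 0.88 for N1-C7 beside a bond order of 0.77 for N1-C4. Around N8 it holds a bond order of 0.39 for N8-C7 beside a bond order of 1.41 for N8-C4. N1-C7 has covered 71% of the way to its product bond order, and N8-C7 has covered 67% of the way to its product bond order. N1-C4 has covered 32% of the way to its product bond order. The three forming and breaking bonds have made 57% of their change in bond order on average. The blind forecast that the transition state would be central holds: the transition state is central.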